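`N[C:7](=N/[C:4](O)=[CH:8]/O)[NH2:1]`

A: Take the ring in which the bonds change: at the saddle point the reacting atoms N1, C7, C4 and C8 form a ring of four atoms. The starting structure is `N[C:7](=N/[C:4](O)=[CH:8]/O)[NH2:1]`. C7 carries the amino group N1 and is tied through the imine nitrogen to C4, which is drawn with a double bond to C8.

B: And the product?

A: `N[C:7]1=N[C:4]1(O)[CH:8](O)[NH2:1]`. The amino group leaves one carbon for another. C7-N1 breaks, N1-C8 forms. In the same step C4-C7 forms, and C4-C8 drops to a single bond.

B: So C7, the imine nitrogen and C4 end up as a three-membered ring in the drawn product, with both hydroxyl groups kept where they were.

A: Yes, one stays on C4 and one on C8, and the second amino group stays on C7. The saddle point and the minima on both sides of it were optimised at B3LYP-D3(BJ)/def2-SVP; every other level is a single point on those structures.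

B: Then what is open is plain. How high is the barrier for such a shift? What does each of the other levels make of it? And what is the share of the dispersion term?

A: A convention before any energy: unless something else is named, an energy here is an electronic energy at B3LYP-D3(BJ)/def2-SVP in the gas phase, and a barrier is counted from the minimum at the reactant end of the path.

B: Good. Now the barriers.

A: For this saddle point, keeping the structures of the saddle point and of the minima on both sides as B3LYP-D3(BJ)/def2-SVP gave them, the barrier in electronic energy above the minimum at the reactant end of the path in the gas phase is 89.8 kcal/mol at B3LYP-D3(BJ)/def2-SVP, 90.4 kcal/mol at B3LYP/def2-SVP and 87.2 kcal/mol at M06-2X/def2-TZVP.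

B: The reaction energies belong beside them. What separates the two minima?

A: At the geometry's own level the step comes with a reaction energy of 31.0 kcal/mol in electronic energy between the minima at the two ends of the path at B3LYP-D3(BJ)/def2-SVP in the gas phase. Leaving the dispersion term out, the calculation finds a reaction energy of 30.8 kcal/mol in electronic energy between the minima at the two ends of the path at B3LYP/def2-SVP//B3LYP-D3(BJ)/def2-SVP in the gas phase. The third level assigns the step a reaction energy of 25.6 kcal/mol in electronic energy between the minima at the two ends of the path at M06-2X/def2-TZVP//B3LYP-D3(BJ)/def2-SVP in the gas phase.

B: Now the shifts in the barrier against the geometry's own level, in the same order. What does the dispersion term do?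

A: For the amino shift, at B3LYP-D3(BJ)/def2-SVP, in electronic energy, the D3(BJ) dispersion term moves the barrier, counted from the minimum at the reactant end of the path, by 0.6 kcal/mol, which counts as about the same.

B: And the change to the third level?

A: For the same structures, going from B3LYP-D3(BJ)/def2-SVP to M06-2X/def2-TZVP//B3LYP-D3(BJ)/def2-SVP, in electronic energy in the gas phase, lowers the barrier, counted from the minimum at the reactant end of the path, by 2.7 kcal/mol.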